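What the forecaster could see was the drawing of the step and the list of bonds that change; what stayed hidden from it was every number of the calculation. The step as drawn is `C[N:6]1[C:8](=[O:4])[C:7](=O)[CH:1]=[C:2]1C(F)(F)F>>C/[N:6]=[C:2](\C(F)(F)F)[CH:1]=[C:7]=O.[C-:8]#[O+:4]`. The step drawn here, read from left to right, is a loss of carbon monoxide from a pyrrole-2,3-dione to an imidoylketene. The starting molecule is a five-membered ring with one nitrogen and two adjacent carbonyl groups. In the labelled drawing, N6 carries a methyl group and is bonded to C8 and C2. C8 bears O4 and stands between N6 and C7. C7 bears the second carbonyl oxygen and is joined to C1, and C1 is doubly bonded to C2, which carries the trifluoromethyl group. The bonds N6-C8 and C8-C7 break, so C8 leaves with O4 as carbon monoxide, and C8-O4 goes from a double to a triple bond. The remaining atoms open into a chain: N6 ends doubly bonded to C2, C1 is singly bonded to C2 and doubly bonded to C7, and C7 is the central carbon of a ketene.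

The forecaster reasoned that C8-C7 should be intrinsically weak because both of its carbonyl carbons should be partially positive. That bond was expected to stretch strongly on the way to the top of the barrier. The forecaster judged N6-C8 to be an amide-type bond. Lone-pair donation from nitrogen into the carbonyl should keep it short and reluctant to break, so it should be only modestly elongated. The forecaster argued that the weak dicarbonyl bond and the conjugated product should bring the barrier down. With C8-C7 largely severed and N6-C8 only partly stretched, the transition state was expected to lie at a central position on the path.

The height of the barrier is the first question to settle. The level is ωB97M-V/def2-TZVP//B3LYP-D3(BJ)/def2-SVP in the gas phase and the energies are given in electronic energy, unless something else is named; a barrier is counted from the reactant at its lowest located minimum. In the calculation, on the geometries optimised at B3LYP-D3(BJ)/def2-SVP, the saddle point's and those of the minima on both sides, the barrier in electronic energy above the reactant at its lowest located minimum in the gas phase comes to 43.2 kcal/mol at B3LYP-D3(BJ)/def2-SVP, 41.4 kcal/mol at M06-2X/6-311+G(d,p), 50.7 kcal/mol at PBE0-D3(BJ)/def2-SVP, 46.7 kcal/mol at PBE0-D3(BJ)/def2-TZVP and 42.3 kcal/mol at ωB97M-V/def2-TZVP. The blind forecast of 38.0 kcal/mol for the barrier in electronic energy above the reactant at its lowest located minimum at ωB97M-V/def2-TZVP//B3LYP-D3(BJ)/def2-SVP in the gas phase came out 4.3 kcal/mol too low. Beyond the barrier, the energy account closes with a reaction energy in electronic energy between the separate, relaxed molecules of the two sides at ωB97M-V/def2-TZVP//B3LYP-D3(BJ)/def2-SVP in the gas phase that comes to 28.5 kcal/mol. A surrounding medium is the next thing to ask about. Going from the gas phase to the SMD (solvation model based on density) continuum model of acetonitrile at B3LYP-D3(BJ)/def2-SVP, in electronic energy, raises the barrier, counted from the reactant at its lowest located minimum, by 6.0 kcal/mol. Going from the gas phase to the SMD (solvation model based on density) continuum model of toluene at B3LYP-D3(BJ)/def2-SVP, in electronic energy, raises the barrier, counted from the reactant at its lowest located minimum, by 4.0 kcal/mol.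

How the ring comes apart is the remaining question. The search locates a single imaginary frequency of 229i cm-1. Along the path the bonds change in one stage. On the nitrogen side of the departing carbon, the optimised structures have an N6-C8 distance of 1.40 Å at the reactant end of the path and an N6-C8 distance of 2.08 Å at the transition state. The forecast of 1.72 Å for N6-C8 came out 0.36 Å too short. Toward the neighbouring carbonyl carbon, the computed path has a C8-C7 distance of 1.57 Å at the reactant end of the path and a C8-C7 distance of 2.24 Å at the transition state. The forecast of 2.15 Å for C8-C7 came out 0.09 Å too short, which counts as a hit. The motion across the barrier is shared by these two bonds: N6-C8 makes up 39% of the stretching of the two breaking bonds in the imaginary mode, and C8-C7 makes up 61% of the stretching of the two breaking bonds in the imaginary mode.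

A measure of bonding comes next, and it needs its convention: the charges are IAO charges and the bond orders are of Wiberg's kind, in the IAO basis, at B3LYP-D3(BJ)/def2-SVP. The bond order of N6-C8 at the transition state, 0.32, is larger than that of C8-C7, 0.26. The chain that remains carries a bond order of 1.69 for N6-C2 at the transition state, a bond order of 1.48 for C7-C1 and a bond order of 1.18 for C1-C2. The departing carbon monoxide has a bond order of 2.33 for C8-O4. The path takes the departing atom from C8 with a charge of 0.38 e at the reactant end of the path to C8 with a charge of 0.19 e at the transition state. The future ketene centre goes from C7 with a charge of 0.31 e at the reactant end of the path to C7 with a charge of 0.44 e at the transition state. The ring nitrogen goes from N6 with a charge of -0.16 e at the reactant end of the path to N6 with a charge of -0.21 e at the transition state.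

How far the two breaking bonds have come is the last point. N6-C8 has made 73% of its change in bond order, and C8-C7 has made 70% of its change in bond order. The two breaking bonds have made 71% of their change in bond order on average. The blind forecast that the transition state would be central does not hold: this is a late transition state.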